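`C1CC1[N+:7](=[CH2:6])[O-:4].Fc1cc(F)cc([C:2]#[N:3])c1`

On the nitrogen N7 of the nitrone `[CH2:6]=[N+:7]([O-:4])C1CC1` sits a cyclopropyl group, and the neighbouring carbon C6 is a methylene end with two hydrogens. On the nitrile carbon C2 of `N#Cc1cc(F)cc(F)c1` sits a phenyl ring carrying two fluorine atoms, each meta to the cyano group. The reaction as drawn is `C1CC1[N+:7](=[CH2:6])[O-:4].Fc1cc(F)cc([C:2]#[N:3])c1>>Fc1cc(F)cc([C:2]2=[N:3][CH2:6][N:7](C3CC3)[O:4]2)c1`. The step drawn here, read from left to right, is a 1,3-dipolar cycloaddition of a nitrone to a nitrile.

What does each molecule offer at its reacting atoms? The nitrone presents a chain of three atoms, C6, N7 and O4. C6 is double-bonded to N7, which carries a formal positive charge, and O4 is singly bonded to N7 and carries a formal negative charge. The nitrile presents a triple bond between C2 and N3. N3 is a terminal atom, bonded to C2 alone.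

Which bonds are new on the product side? Two bonds form: C6-N3 joins the methylene carbon to the nitrile nitrogen, and O4-C2 joins the nitrone oxygen to the nitrile carbon.

What becomes of the multiple bonds? C6-N7 drops to a single bond. The triple bond N3-C2 drops to a double bond.

What is the molecule on the right? The product `Fc1cc(F)cc([C:2]2=[N:3][CH2:6][N:7](C3CC3)[O:4]2)c1` is a single molecule with a five-membered ring, running C2, N3, C6, N7, O4 and back to C2. This ring holds one oxygen, two nitrogens and two carbons. C2 now bears O4, N3 and the fluorinated phenyl ring. C6 is a methylene group between N3 and N7. N7 has three single bonds, to O4, C6 and the cyclopropyl group, and neither N7 nor O4 carries a formal charge.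

By reaction energy is meant the difference between the separate, relaxed molecules of the two sides; the geometries come from B3LYP-D3(BJ)/def2-SVP and stay the same at both levels; the energies are electronic, in the gas phase. This step's reaction energy reads -25.0 kcal/mol at B3LYP/def2-SVP and -30.0 kcal/mol at B3LYP-D3(BJ)/def2-SVP: a shift of -5.0 kcal/mol. In this class, with 67 steps counted, the shift has a median of -5.8 kcal/mol, eight of ten from -6.9 kcal/mol to -4.8 kcal/mol; among those counted, this step lies inside that span. With a further step of this class in hand, take 5.8 kcal/mol off the value at B3LYP/def2-SVP, and the result estimates its reaction energy at B3LYP-D3(BJ)/def2-SVP, give or take 1.1 kcal/mol, as far as that span reaches from the median; what the margin covers is the shift's spread among the counted steps, not the error of either level. On this step: -25.0 kcal/mol less 5.8 kcal/mol gives -30.8 kcal/mol, against -30.0 kcal/mol at B3LYP-D3(BJ)/def2-SVP, 0.8 kcal/mol away, inside the margin.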